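Groups first, straight from the drawing: `C[Si](C)(C)C[C:4]1=[CH:9][C@@H:5]([SiH3:3])[CH:7]=[CH:6]1>>C[Si](C)(C)C[C:4]1=[CH:6][C@H:7]([SiH3:3])[CH:5]=[CH:9]1`. The ring as drawn has five carbon atoms. Going round it on the left side: C4, C9, C5, C7, C6, and back to C4. C5 holds the silyl group, Si3, plus one hydrogen, and its ring neighbours are C9 and C7. C7, C6 and C9 each carry one hydrogen. C4 carries the side chain, a methylene group ending in a trimethylsilyl group.

On the right side, Si3 is bonded to C7, and C5 keeps its hydrogen. So Si3-C5 breaks and Si3-C7 forms. In the ring, C5-C9 rises to a double bond and C6-C4 rises to a double bond, while C7-C6 drops to a single bond and C4-C9 drops to a single bond. The two sides have the same connections and opposite stereo marks at the ring carbon holding silicon.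

The step drawn here, read from left to right, is a [1,5]-sigmatropic shift of a silyl group around a cyclopentadiene ring.

The saddle point and the minima on both sides were optimised at B3LYP-D3(BJ)/def2-SVP in gas phase. Every other level here is a single point on those structures. Open questions for later me: how high is the barrier for carrying Si3 across to C7, how far does that number differ from level to level, and what separates the two sides at each level?

Convention for these notes: unless something else is named, an energy here is an electronic energy at B3LYP-D3(BJ)/def2-SVP in the gas phase, and a barrier is counted from the reactant at its lowest located minimum. On that footing the calculation has a barrier of 14.9 kcal/mol in electronic energy above the reactant at its lowest located minimum at B3LYP-D3(BJ)/def2-SVP in the gas phase. Between the two sides there is a reaction energy of 0.0 kcal/mol in electronic energy between the separate, relaxed molecules of the two sides at B3LYP-D3(BJ)/def2-SVP in the gas phase.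

Next, the same basis set with the dispersion term left out. This single point gives a barrier of 15.3 kcal/mol in electronic energy above the reactant at its lowest located minimum at B3LYP/def2-SVP//B3LYP-D3(BJ)/def2-SVP in the gas phase. For the two sides it has a reaction energy of 0.0 kcal/mol in electronic energy between the separate, relaxed molecules of the two sides at B3LYP/def2-SVP//B3LYP-D3(BJ)/def2-SVP in the gas phase. At B3LYP-D3(BJ)/def2-SVP, in electronic energy, the D3(BJ) dispersion term moves the barrier, counted from the reactant at its lowest located minimum, by 0.4 kcal/mol, which counts as about the same.

Now the dispersion term goes back in and the basis set changes. Here the structures give a barrier of 14.9 kcal/mol in electronic energy above the reactant at its lowest located minimum at B3LYP-D3(BJ)/6-31G(d)//B3LYP-D3(BJ)/def2-SVP in the gas phase. The two sides come with a reaction energy of 0.0 kcal/mol in electronic energy between the separate, relaxed molecules of the two sides at B3LYP-D3(BJ)/6-31G(d)//B3LYP-D3(BJ)/def2-SVP in the gas phase. In electronic energy in the gas phase, the change from B3LYP-D3(BJ)/def2-SVP to B3LYP-D3(BJ)/6-31G(d)//B3LYP-D3(BJ)/def2-SVP moves the barrier, counted from the reactant at its lowest located minimum, by 0.0 kcal/mol, which counts as about the same.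

The final single point changes functional and basis set in one go. For the two sides it has a reaction energy of 0.0 kcal/mol in electronic energy between the separate, relaxed molecules of the two sides at PBE0-D3(BJ)/def2-TZVP//B3LYP-D3(BJ)/def2-SVP in the gas phase. The saddle point there stands at a barrier of 12.1 kcal/mol in electronic energy above the reactant at its lowest located minimum at PBE0-D3(BJ)/def2-TZVP//B3LYP-D3(BJ)/def2-SVP in the gas phase. Against the level of the geometries, in electronic energy in the gas phase, the change from B3LYP-D3(BJ)/def2-SVP to PBE0-D3(BJ)/def2-TZVP//B3LYP-D3(BJ)/def2-SVP lowers the barrier, counted from the reactant at its lowest located minimum, by 2.7 kcal/mol.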